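What happens to the acetyl group in this molecule, and how high is the barrier on the way?

Let us begin with the drawing, which gives the whole step: `C[C:8](=O)[O:3]/[CH:7]=[C:9](/c1ccncc1)[C:5](C)=[O:2]>>C[C:8](=O)[O:2]/[C:5](C)=[C:9](/c1ccncc1)[CH:7]=[O:3]`. On the left, C8 is the carbonyl carbon of an acetyl group and is bonded to O3. O3 sits on C7, which carries one hydrogen and is double-bonded to C9. C9 bears a pyridyl ring and is also bonded to C5, and C5 carries a methyl group and the ketone oxygen O2. On the right, the acetyl group stands on O2, and O3 is a carbonyl oxygen on C7.

Reading across the arrow, O2-C8 forms and O3-C8 breaks. In the drawing, C5-C9 rises to a double bond, C7-O3 rises to a double bond, O2-C5 drops to a single bond and C9-C7 drops to a single bond.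

The step drawn here, read from left to right, is a 1,5-shift of an acyl group between the two oxygens of an enol ester of a 1,3-dicarbonyl compound.

The forecaster judged O2 to be a weak nucleophile. It reasoned that C8 would have to pass through a near-tetrahedral geometry with two oxygens partly bonded. The forecaster concluded that these demands would govern the height of the barrier. The forecaster argued that O2-C8 would form earlier than O3-C8 would break, since O3 would depart only once C8 had tetrahedral character. The forecaster expected the transition state near the middle of the path, since it pictured the two ends as similar in energy. It expected one stage with no hidden intermediate, since the tetrahedral arrangement at C8 would be no true minimum.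

Now to the calculation. Unless something else is named, an energy here is an electronic energy at B3LYP-D3(BJ)/def2-SVP in the gas phase, and a barrier is counted from the minimum at the reactant end of the path. Charges are IAO charges and bond orders are Wiberg bond orders in the IAO basis.

The atoms to watch are C8, O2 and O3: 26% into the stretch of the path in which the bonds change, the electronic energy at B3LYP-D3(BJ)/def2-SVP in the gas phase stands at 6.3 kcal/mol above the minimum at the reactant end of the path; O2-C8 is 2.06 Å long (bond order 0.16), O3-C8 is 1.48 Å long (0.79).

Where does the transition state lie? The transition state lies at 49% of the stretch of the path in which the bonds change. Measured by the bonds at C8, the blind forecast that the transition state would be central holds: the two forming and breaking bonds have made 50% of their change in bond order at the transition state, on average: by that measure (under 40% early, over 60% late) it is central; where it lies on the way, in per cent of the stretch, is another measure.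

How high is the transition state? The calculation gives a barrier in electronic energy above the minimum at the reactant end of the path at ωB97M-V/def2-TZVP//B3LYP-D3(BJ)/def2-SVP in the gas phase that comes to 15.0 kcal/mol. Beside it stands a barrier in electronic energy above the minimum at the reactant end of the path at B3LYP-D3(BJ)/def2-SVP in the gas phase that comes to 12.2 kcal/mol. The blind forecast of 30.0 kcal/mol for the barrier in electronic energy above the minimum at the reactant end of the path at B3LYP-D3(BJ)/def2-SVP in the gas phase came out 17.8 kcal/mol too high.

Do the two bonds at C8 change together or one after the other? The blind forecast that O2-C8 would change before O3-C8 along the path stays open: the calculation does not settle it.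

As for the shape of the path, the forecast that the path would run in one stage holds: along the path the bonds change in one stage.

Look again at O2-C8 and O3-C8: 100% into the stretch of the path in which the bonds change, the electronic energy at B3LYP-D3(BJ)/def2-SVP in the gas phase stands at 1.9 kcal/mol above the minimum at the reactant end of the path; O2-C8 is 1.41 Å long (bond order 0.91), O3-C8 is 2.42 Å long (0.04).

The point at 100% of that stretch is not the path's end: its energy stands 2.2 kcal/mol above the minimum at the product end of the path. The step has a -0.3 kcal/mol reaction energy in electronic energy between the minima at the two ends of the path at B3LYP-D3(BJ)/def2-SVP in the gas phase.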